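What could the forecaster see, and what was hidden? It saw the two drawn structures, `C[C:5]1([C:3]#[N:4])CCC1` and `[C-:3]#[N+:4][C:5]1(C)CCC1`, the two bonds that change, and the method to be used. It saw no energy and no length. The drawings show a four-membered carbon ring whose carbon C5 bears a methyl group and the cyano group. C5-C3 breaks. C5-N4 forms. The triple bond between C3 and N4 is drawn triple on both sides, and in the product N4 carries a formal positive charge and C3 a formal negative one. The three reacting atoms must therefore meet in a ring of three atoms at the saddle point.

What has to be known to guess a barrier from this? The forecaster reasoned that the isocyano isomer should be the less stable one. It reasoned that the barrier from the cyano side would have to hold both the cost of the bridged arrangement and that penalty. The forecaster pictured C5 as cation-like at the saddle point. It expected the alkyl groups on C5 to steady that charge, which should lower the barrier and should lengthen both partial bonds. On the shape, the forecaster argued that an energetically costly step should have a transition state close to the product. It expected the breaking bond to be the more stretched of the two, while the forming bond would be shorter yet still away from its final value.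

How long are the two bonds where they are whole? The calculation gives C5-C3 measuring 1.46 Å at the reactant end of the path, and C5-N4 measuring 1.42 Å at the product end of the path. And at the saddle point? There the calculation finds lengths of 1.93 Å for C5-N4 and 1.85 Å for C5-C3 at the transition state, with a single imaginary frequency of 434i cm-1.

How far have the bonds changed there? A convention is needed to say so: the charges are IAO charges and the bond orders are of Wiberg's kind, in the IAO basis, at B3LYP-D3(BJ)/def2-SVP. By that count, C5-N4 stands at 38% of its change in bond order at the transition state, and C5-C3 stands at 54% of its change in bond order. For the pair, on average the two forming and breaking bonds stand at 46% of their change in bond order. As for the course of the change, along the path the bonds change in one stage.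

Does C5 take up positive charge? The calculation gives a charge of 0.01 e on C5 at the reactant end of the path and a charge of 0.17 e on C5 at the transition state. For the cyano carbon it gives a charge of 0.12 e on C3 at the reactant end of the path and a charge of -0.12 e on C3 at the transition state.

How high is the climb? A convention comes here too: what follows is electronic energy at ωB97M-V/def2-TZVP on geometries from B3LYP-D3(BJ)/def2-SVP in the gas phase wherever nothing else is named, with each barrier counted from the minimum at the reactant end of the path. The calculation gives a barrier of 56.8 kcal/mol in electronic energy above the minimum at the reactant end of the path at ωB97M-V/def2-TZVP//B3LYP-D3(BJ)/def2-SVP in the gas phase. Between the two isomers it gives a reaction energy of 17.7 kcal/mol in electronic energy between the minima at the two ends of the path at ωB97M-V/def2-TZVP//B3LYP-D3(BJ)/def2-SVP in the gas phase.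

Now the guesses, one at a time. On the barrier: the blind forecast of 56.0 kcal/mol for the barrier in electronic energy above the minimum at the reactant end of the path at ωB97M-V/def2-TZVP//B3LYP-D3(BJ)/def2-SVP in the gas phase came out 0.8 kcal/mol too low, which counts as a hit. On the forming bond: the blind forecast of 1.92 Å for C5-N4 at the transition state came out 0.01 Å too short, which counts as a hit. On the breaking bond: the forecast of 2.02 Å for C5-C3 came out 0.17 Å too long. On the place of the saddle point along the path: the blind forecast that the transition state would be late does not hold: this is a central transition state.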